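`C[C:7](C)=[S+:8][O-:5].COC(OC)[C:2]#[C:3]C`

Two methyl groups sit on C7 of the sulfine `C[C:7](C)=[S+:8][O-:5]`, where S8 carries O5, with a formal positive charge on S8 and a formal negative charge on O5. In the alkyne `COC(OC)[C:2]#[C:3]C`, C3 bears a methyl group and C2 a dimethoxymethyl group, whose central carbon holds two methoxy groups and one hydrogen. The product drawn from these two molecules is `COC(OC)[C:2]1=[C:3](C)[C:7](C)(C)[S:8][O:5]1`. As drawn, from left to right, this step is a 1,3-dipolar cycloaddition of a sulfine (a thiocarbonyl oxide) to an alkyne. Two bonds form: C7-C3 joins the sulfine carbon to the methyl-bearing alkyne carbon, and O5-C2 joins the sulfine oxygen to the alkyne carbon with the dimethoxymethyl group. No pair of atoms bonded on the left stands apart on the right. C7-S8 drops to a single bond, and C2-C3, a triple bond on the left, drops to a double bond. The formal charges on S8 and O5 are absent from the product, a neutral five-membered ring of C2, C3, C7, S8 and O5. C7, with three neighbours in the sulfine, has four in the product: two methyl carbons, C3 and S8. In the product, C2 has O5 and the dimethoxymethyl group beside its double bond, and C3 has C7 and the methyl group. The comparison is of electronic energies in the gas phase; both levels are run on one set of geometries, from B3LYP-D3(BJ)/def2-SVP; reaction energies are differences between the separate, relaxed molecules of the two sides. This step's reaction energy is -47.2 kcal/mol at B3LYP/def2-SVP and -57.6 kcal/mol at B3LYP-D3(BJ)/def2-SVP; that is a shift of -10.4 kcal/mol. For this class (679 counted steps), the shift has a median of -8.7 kcal/mol, eight of ten from -10.6 kcal/mol to -6.5 kcal/mol; among those counted, this step lies inside that span. Given a further step of the class, the class's rule gives that step's reaction energy at B3LYP-D3(BJ)/def2-SVP as the one at B3LYP/def2-SVP less 8.7 kcal/mol, give or take 2.2 kcal/mol, that span's farthest reach from its median; the margin is on the shift between the two levels alone, not on how accurate either level is. Worked on this step, -47.2 kcal/mol less 8.7 kcal/mol makes -55.9 kcal/mol; the value computed at B3LYP-D3(BJ)/def2-SVP is -57.6 kcal/mol, a gap of 1.7 kcal/mol, inside the margin. Oxidised sulfur needs a larger basis than def2-SVP. B3LYP-D3(BJ)/def2-SVP puts this step's reaction energy too low: on the same geometries ωB97M-V/def2-TZVP gives -46.8 kcal/mol.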